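How do I work out, bond by bond, what this bridged ring does, and how high its barrier is?

Start with the drawing: `CN(C)C(=O)[C@H]1C[C@@H:9]2[CH:4]=[CH:7][C@H:1]1[N:6]=[N:3]2>>CN(C)C(=O)[C@H]1C[CH:9]=[CH:4][CH:7]=[CH:1]1.[N:3]#[N:6]`. C1 and C9 are the two bridgeheads. N6 sits on C1 and N3 sits on C9, and a double bond joins N6 and N3. C1 is bonded to the ring carbon that bears the dimethylamide group, while C9 is bonded to the unsubstituted methylene. C7 and C4 share a double bond, with C7 on C1 and C4 on C9.

As drawn, from left to right, this step is a retro-Diels-Alder loss of dinitrogen from the bicyclic adduct of an azine and an alkene.

As drawn, C9-N3 and N6-C1 break, so the two nitrogens leave as dinitrogen. C7-C4 drops to a single bond, while C9-C4 and C1-C7 each rise to a double bond.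

Now reason from those structures as the forecaster did. The forecaster reasoned that the new nitrogen-nitrogen triple bond and the extended conjugation in the ring should far outweigh the two broken bonds. That release should place the transition state early. The forecaster argued that both breaking bonds belong to one reorganization of six electrons, so a single stage with no intermediate should be expected. It reasoned that the end next to the substituted carbon should release its bond more willingly, so N6-C1 would stretch ahead of C9-N3. The forecaster judged that the developing conjugated diene would make this bridge much easier to lose than a saturated one.

Now we can walk along the path. For what comes next, the setting, unless another is named: electronic energy, B3LYP-D3(BJ)/def2-SVP, the gas phase, with a barrier measured from the minimum at the reactant end of the path. The charges are IAO charges and the bond orders are of Wiberg's kind, in the IAO basis.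

The two bonds to watch are C9-N3 and N6-C1. 1% of the way along the stretch of the path in which the bonds change, the electronic energy at B3LYP-D3(BJ)/def2-SVP in the gas phase lies 1.0 kcal/mol above the minimum at the reactant end of the path; C9-N3 measures 1.57 Å (bond order 0.88), N6-C1 measures 1.58 Å (0.87).

Where does the transition state lie? 25% of the stretch of the path in which the bonds change lies before the transition state.

And how long are C9-N3 and N6-C1 at that place? 25% of the way along the stretch of the path in which the bonds change, the electronic energy at B3LYP-D3(BJ)/def2-SVP in the gas phase lies 6.4 kcal/mol above the minimum at the reactant end of the path; C9-N3 measures 1.81 Å (bond order 0.60), N6-C1 measures 1.83 Å (0.59).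

Do these two bonds change together, or one after the other? The blind forecast that N6-C1 would change before C9-N3 along the path does not hold: along the path N6-C1 and C9-N3 change together. At the transition state, N6-C1 and C9-N3 are about equally far along. In numbers, N6-C1 is half changed at 34% of the stretch of the path in which the bonds change, and C9-N3 is half changed at 35% of that stretch.

On the shape of the path, the blind forecast that the path would run in one stage holds: along the path the bonds change in one stage. As to where the saddle point stands, the blind forecast that the transition state would be early holds: at the transition state the two breaking bonds stand, on average, at 36% of their change in bond order; under 40% counts as early and over 60% as late, so it is early; the per cent of the stretch measures something else, the place on the way.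

How high is the climb? The calculation places it at a barrier of 9.8 kcal/mol in electronic energy above the minimum at the reactant end of the path at ωB97M-V/def2-TZVP//B3LYP-D3(BJ)/def2-SVP in the gas phase. Along the path itself, the climb is a barrier of 6.4 kcal/mol in electronic energy above the minimum at the reactant end of the path at B3LYP-D3(BJ)/def2-SVP in the gas phase. The blind forecast of 22.0 kcal/mol for the barrier in electronic energy above the minimum at the reactant end of the path at B3LYP-D3(BJ)/def2-SVP in the gas phase came out 15.6 kcal/mol too high.

Return once more to C9-N3 and N6-C1. 98% of the way along the stretch of the path in which the bonds change, the electronic energy at B3LYP-D3(BJ)/def2-SVP in the gas phase lies 25.5 kcal/mol below the minimum at the reactant end of the path; C9-N3 measures 2.52 Å (bond order 0.05), N6-C1 measures 2.50 Å (0.05). At 98% of that stretch the path is not yet at its end: the energy there lies 13.1 kcal/mol above the minimum at the product end of the path. Overall the step has a -38.6 kcal/mol reaction energy in electronic energy between the minima at the two ends of the path at B3LYP-D3(BJ)/def2-SVP in the gas phase.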